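I read the drawing. The step is `CC(C)(C)O[C@@:9](Oc1ccccc1)([N@@H+:2](CC(=O)O)Cc1cc2cc(-c3ccc4ccccc4c3)ccc2s1)[O-:4].c1cc[nH:7][c:1](=[O:6])c1>>s1c2ccc(-c3cc4c(cccc4)cc3)cc2cc1C[N:2]([C@:9](Oc1ccccc1)(OC(C)(C)C)[OH:4])CC(O)=O.[n:7]1cccc[c:1]1[OH:6]`. C9 carries four groups: a tert-butoxy oxygen, a phenoxy oxygen, O4 with a formal negative charge, and N2 with a formal positive charge. N2 bears H2, a carboxymethyl arm and a methylene group joined to a benzothiophene that has a naphthyl substituent. In the pyridone, N7 bears H7 and is bonded to C1, and C1 carries O6 as a carbonyl oxygen.

Now I compare the two sides. On the left, H2 sits on N2 and H7 sits on N7. On the right, the former H2 sits on O6 and the former H7 sits on O4. The drawing shows a proton relay by way of 2-pyridone that turns a zwitterionic tetrahedral adduct into the neutral one. I write the changes down. O4-H7 forms and H2-O6 forms. N2-H2 breaks and N7-H7 breaks.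

I fix the reference lengths. The reactant has N2-H2 measuring 1.04 Å at the start of the path and N7-H7 at 1.04 Å at the path's reactant end. The product has an O4-H7 length of 1.00 Å at the product end of the path and H2-O6 at 0.99 Å at the end of the path.

Two questions come next. Of the two forming bonds, which is the shorter at the transition state? Of the two breaking bonds, which is the longer? H2-O6 at the saddle, 1.13 Å, is shorter than O4-H7, 1.37 Å. N2-H2 in the transition structure, 1.39 Å, is longer than N7-H7, 1.14 Å.

I want bond orders as well, and I note that the Wiberg bond orders were taken from GFN2-xTB. For H2 I have a bond order of 0.32 for N2-H2 at the transition state and a bond order of 0.54 for H2-O6. For H7 I have a bond order of 0.61 for N7-H7 and a bond order of 0.27 for O4-H7. What about N2-C9, C9-O4 and O6-C1? I find a bond order of 0.83 for N2-C9, a bond order of 1.19 for C9-O4 and a bond order of 1.30 for O6-C1.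

Now the energy, and I fix the convention: barriers start from the starting minimum, in gas-phase electronic energy, unless noted; at the start of the path the molecules form one complex. Both energies and geometries were obtained with OrbMol v2, a neural network potential. How high does the barrier lie? The calculation yields a barrier of 6.6 kcal/mol. Where does the step finish? I get a reaction energy of -1.0 kcal/mol, between the path's two minima, with the products together as one complex. The barrier rests on one initial conformer. The potential approximates ωB97M-V with def2-TZVPD. One shift fitted to DFT on related steps lowered the energy of the saddle point by three tenths of a kcal/mol.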